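`O=[C:7]([N:8]=[N+:1]=[N-:2])[C:9]1(c2ccco2)CC1`

Two ring systems sit on C9 as drawn. A furan ring is joined to it through the ring carbon next to the ring oxygen, and two methylene groups tie it into a carbocycle. That carbocycle is a cyclopropane, three carbons in all, and the furan is a five-membered ring of four carbons and one oxygen. The fourth neighbour of C9 is C7, the carbonyl carbon, which bears the carbonyl oxygen and carries the azide group through N8. The azide chain runs from N8 through N1 to N2; N1 bears the formal positive charge and the terminal N2 the formal negative charge. The reactant, `[N-]=[N+]=NC(=O)C1(c2ccco2)CC1`, is neutral overall, and its labelled form is `O=[C:7]([N:8]=[N+:1]=[N-:2])[C:9]1(c2ccco2)CC1`.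

The reaction is `O=[C:7]([N:8]=[N+:1]=[N-:2])[C:9]1(c2ccco2)CC1>>[N:2]#[N:1].O=[C:7]=[N:8][C:9]1(c2ccco2)CC1`, and in it one molecule gives two. C9-N8 forms, C9-C7 breaks and N8-N1 breaks, and in the same step C7-N8 rises to a double bond and N1-N2 rises to a triple bond. Of the three azide nitrogens, N8 stays with the organic fragment, and N1 and N2 depart as dinitrogen, `N#N`. The organic product is the isocyanate `O=[C:7]=[N:8][C:9]1(c2ccco2)CC1`. In it, C7 has two neighbours, the carbonyl oxygen and N8, and N8 stands between C7 and C9. C9 again has four neighbours, with N8 in the place that C7 held in the reactant. The furan ring and the cyclopropane ring both stay on C9, and each ring is drawn intact in the product.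

As drawn, this reaction is a Curtius rearrangement; a card of that class is counted over 58 such reactions that we have computed ourselves, each with a path that joins its two ends; all of them start from an acyl azide in which a tertiary carbon shifts (Curtius). The level is ωB97M-V/def2-TZVP//B3LYP-D3(BJ)/def2-SVP in the gas phase, the energies are electronic, and a barrier counts from the minimum at the reactant end of the path. On the card the middle eight tenths of the barriers run from 28.1 kcal/mol to 31.1 kcal/mol, around a median of 29.3 kcal/mol. How far such an estimate carries, the members show: left out in turn and given the median of the others, they are missed by 1.0 kcal/mol on the mean; for 95% of them the estimate lies within two kcal/mol. This reaction's own estimate, made without it, is 29.3 kcal/mol. Computed for this reaction itself, the barrier is 31.2 kcal/mol. This barrier lies at the upper edge of the span in which eight of ten of the card's barriers lie. At 1.9 kcal/mol too low, the estimate's miss is larger than the card's mean error of 1.0 kcal/mol. At the saddle point, C9-N8 measures 2.16 Å to 2.27 Å in eight of ten of the card's reactions, 2.23 Å by the card's estimate and 2.18 Å in the calculation; C9-C7 measures 1.57 Å to 1.67 Å in eight of ten of the card's reactions, 1.63 Å by the card's estimate and 1.58 Å in the calculation; N8-N1 measures 1.77 Å to 1.81 Å in eight of ten of the card's reactions, 1.79 Å by the card's estimate and 1.77 Å in the calculation. Judged by how far the bond changes have come, the transition state is early.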